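Student: If I swap the methyl group on the enamide carbon for a hydroxy group, what does that do to the shift of that carbon from nitrogen to oxygen?

Tutor: The two reactants, `C=[C:7](C)[NH:2][C:5](N)=[O:9]` and `C=[C:7](O)[NH:2][C:5](N)=[O:9]`, differ in one group, the one on C7. In the methyl member C7 carries a methyl group, in the hydroxy member a hydroxy group, and every other atom is the same. C7 is one of the reacting atoms. In the reactant it is bonded to N2; in the product, `[H]/[N:2]=[C:5](/N)[O:9][C:7](=C)C` or `[H]/[N:2]=[C:5](/N)[O:9][C:7](=C)O`, it is bonded to O9. Between the two pictures C7-O9 forms and N2-C7 breaks, while N2-C5 rises to a double bond and C5-O9 drops to a single bond. With labels the methyl case is written `C=[C:7](C)[NH:2][C:5](N)=[O:9]>>[H]/[N:2]=[C:5](/N)[O:9][C:7](=C)C`. At the saddle point the atoms C7, N2, C5 and O9 form a ring of four atoms. The changed group therefore sits directly on the atom that trades one bond for another.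

That leaves several things to ask. How high is each barrier? How long are the two bonds to C7 at each saddle point? What charge does C7 carry there?

A word on conventions before any energy: what follows is electronic energy at B3LYP-D3/TZVP in the gas phase wherever nothing else is named, with each barrier counted from the reactant as the data set optimised it on its own. The energies are the RGD1 data set's own, at B3LYP-D3/TZVP; the set assigned each saddle point to its reaction with a trained classifier and reports no path followed from any of them at a DFT level; bond orders and charges are ours, at B3LYP-D3(BJ)/def2-SVP on the data set's geometries.

For the barrier the calculation gives a clear statement: going from the methyl member to the hydroxy member raises the barrier in electronic energy at B3LYP-D3/TZVP in the gas phase (above the reactant as the data set optimised it on its own) by 3.0 kcal/mol, from 66.0 kcal/mol to 69.0 kcal/mol.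

Now to the two saddle points. One more convention is needed here: by bond order is meant the Wiberg bond order in the IAO basis, by charge the IAO charge, at B3LYP-D3(BJ)/def2-SVP on the data set's geometries. The group stands on C7, and the bond that C7 gives up is N2-C7. The calculation finds that N2-C7 at the transition state of the hydroxy member, 2.00 Å, is longer than that bond at the transition state of the methyl member, 1.92 Å. For the bond that C7 takes on, and for the nitrogen that lets go, the two members are about the same in the C7-O9 distance and the charge on N2, all at the transition state. Within the hydroxy case, N2-C7 is further along than C7-O9 at the transition state of the hydroxy member. As to where each saddle point lies between its two sides, the transition state is central in both members.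

Next, the charges on the atoms of the new bond. On the carbon that bears the varied group, the calculation gives that the charge on C7 at the transition state of the hydroxy member, 0.42 e, is more positive than that at the transition state of the methyl member, 0.27 e. On its new partner, the charge on O9 at the transition state of the hydroxy member, -0.49 e, is more negative than that at the transition state of the methyl member, -0.46 e.

The product side can be compared too: by the calculation, the reaction energy in electronic energy at B3LYP-D3/TZVP in the gas phase (between the molecules of the two sides, each as the data set optimised it on its own) for the hydroxy member, 26.6 kcal/mol, is higher than that for the methyl member, 22.0 kcal/mol.

Does the N2-C7 distance at the transition state go along with the barrier in this pair?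

In this pair the lower barrier in electronic energy at B3LYP-D3/TZVP in the gas phase goes with the shorter N2-C7 distance at the transition state.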